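Exam question: for the step `O=[C:1]=[C:6](F)F.CCCC[C:9]#[CH:7]>>CCCC[C:9]1=[CH:7][C:6](F)(F)[C:1]1=O`, which bonds change, in what sequence, and how high is the barrier?

Start with the structures as drawn. C6 bears two fluorine atoms and is double-bonded to C1, and C1 is double-bonded to oxygen. Across the triple bond of the other molecule, C9 bears a straight butyl chain and C7 bears a single hydrogen. Partner A is `O=[C:1]=[C:6](F)F`, which bears C1 and C6, and partner B is `[CH:7]#[C:9]CCCC`, which bears C7 and C9. As drawn, from left to right, this step is a [2+2] cycloaddition of a ketene with an alkyne to a cyclobutenone. Two bonds form, C6-C7 and C1-C9. C6-C1 drops to a single bond. C9-C7 is triple on the left of the arrow and double on the right. The product holds a four-membered ring, with the two fluorine atoms on one ring carbon and the butyl chain on another.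

These questions stand open. Does one new bond come further than the other by the saddle point? Which partner gives electrons? What does it cost to bend each partner into shape, and how high is the barrier?

Take the distances first. The optimised saddle point, with a single imaginary frequency of 290i cm-1, has C6-C7 at 2.71 Å and C1-C9 at 1.91 Å at the transition state. For comparison, the ring has a C6-C7 distance of 1.51 Å at the product end of the path and a C1-C9 distance of 1.50 Å. Bond orders are Wiberg bond orders in the IAO basis and charges are IAO charges, at B3LYP-D3(BJ)/def2-SVP. In those terms the saddle point carries a C6-C7 bond order of 0.11 at the transition state and a C1-C9 bond order of 0.37. On average the two forming bonds stand at 24% of their change in bond order, and this is an early transition state. Along the path C1-C9 changes before C6-C7, and the path runs in one stage. As for the motion across the saddle point, C1-C9 makes up 97% of the stretching of the two forming bonds in the imaginary mode.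

On the electrons, the two atoms of the new bond C1-C9 are the place to look. The calculation places 0.33 e on C1 at the reactant end of the path and 0.27 e on C1 at the transition state. On the other side of that bond it places -0.02 e on C9 at the reactant end of the path and 0.04 e on C9 at the transition state.

Now the energy. Unless the sentence names something else, read every energy as electronic energy at B3LYP-D3(BJ)/def2-TZVP on geometries from B3LYP-D3(BJ)/def2-SVP in the gas phase and every barrier as measured from the complex of the two partners. On the bending cost, the electronic distortion energy of partner A at B3LYP-D3(BJ)/def2-SVP in the gas phase, 16.5 kcal/mol, is larger than that of partner B, 4.0 kcal/mol. Their contact contributes an electronic interaction energy of -16.4 kcal/mol between the two distorted partners at the transition state at B3LYP-D3(BJ)/def2-SVP in the gas phase. For the step itself, the calculation gives an 8.2 kcal/mol barrier at B3LYP-D3(BJ)/def2-TZVP//B3LYP-D3(BJ)/def2-SVP in the gas phase, in electronic energy, above the complex of the two partners. The path ends with a reaction energy of -65.3 kcal/mol at B3LYP-D3(BJ)/def2-TZVP//B3LYP-D3(BJ)/def2-SVP in the gas phase, in electronic energy, between the minima at the two ends of the path.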